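Start at the reactant end of the path, with the step as a chemist draws it: `COC(=O)Oc1cc[c:2](-[c:9]2[n:3][o:6][c:4](=O)[o:5]2)cc1>>COC(=O)Oc1cc[c:2]([N:3]=[C:9]=[O:5])cc1.O=[C:4]=[O:6]`. The starting material is a benzene ring with a dioxazolone on one carbon and a methyl carbonate group on the carbon across from it. The dioxazolone is a five-membered ring. Walk round it from the benzene side: C9 carries the benzene carbon C2, then comes N3, then O6, then C4 with its carbonyl oxygen, then O5, and O5 joins back to C9. The methyl carbonate group is drawn the same on both sides of the arrow, so the chemistry is all in the dioxazolone and at C2.

As drawn, from left to right, this step is a loss of carbon dioxide from a dioxazolone to an isocyanate (the Lossen type).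

Now read across the arrow. On the right, C2 carries N3, so C2-N3 forms. C2-C9 breaks, N3-O6 breaks and C4-O5 breaks, so the ring comes apart into two fragments. C9 keeps N3 and O5, and C9-O5 rises to a double bond: that unit is the isocyanate group of `COC(=O)Oc1cc[c:2]([N:3]=[C:9]=[O:5])cc1`. C4 keeps O6 and its carbonyl oxygen, and O6-C4 rises to a double bond: out comes carbon dioxide, `O=C=O`. On C2, N3 takes the place of C9.

A chemist planning with this compound wants to know how much energy the step takes, where its transition state comes and in what sequence those bonds go. From here on, energies are given in electronic energy at B3LYP-D3(BJ)/def2-SVP in the gas phase, unless something else is named, and a barrier is counted from the minimum at the reactant end of the path. Charges are IAO charges and bond orders are Wiberg bond orders in the IAO basis.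

Where does the transition state lie? The transition state comes at 34% of the stretch of the path in which the bonds change. The atoms to look at are C2, N3, O6 and O5. In the calculation, 34% into the stretch of the path in which the bonds change, the electronic energy at B3LYP-D3(BJ)/def2-SVP in the gas phase stands at 41.9 kcal/mol above the minimum at the reactant end of the path; C2-N3 is 2.13 Å long (bond order 0.18), C2-C9 is 1.52 Å long (0.85), N3-O6 is 1.94 Å long (0.34), C4-O5 is 2.07 Å long (0.23).

How high is the barrier of the step? The calculation finds a barrier in electronic energy above the minimum at the reactant end of the path at B3LYP-D3(BJ)/def2-SVP in the gas phase that comes to 41.9 kcal/mol. A second treatment arrives at a barrier in electronic energy above the minimum at the reactant end of the path at ωB97M-V/def2-TZVP//B3LYP-D3(BJ)/def2-SVP in the gas phase that comes to 45.5 kcal/mol.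

How far have the bond changes come at the transition state as a whole? Judged by how far the bond changes have come, the transition state is central. The new bond and the ring bonds can now be set against each other. Which has come further at the transition state, N3-O6 or C2-N3? At the transition state, N3-O6 is further along than C2-N3. And C4-O5 against C2-C9? At the transition state, C4-O5 is further along than C2-C9. And the two bonds at C2? At the transition state, C2-C9 and C2-N3 are about equally far along.

Do the bonds change together or one after the other? Along the path C2-N3 lags behind N3-O6, and along the path C4-O5 changes before C2-C9. The positions along the path come next. C4-O5 reaches half of its change at 19% of the stretch of the path in which the bonds change, and N3-O6 reaches half of its change at 28% of that stretch. C2-N3 reaches half of its change at 58% of that stretch, and C2-C9 reaches half of its change at 60% of that stretch. Along the path the bonds change in one stage.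

Turn again to C2, N3 and C9. 100% into the stretch of the path in which the bonds change, the electronic energy at B3LYP-D3(BJ)/def2-SVP in the gas phase stands at 16.5 kcal/mol below the minimum at the reactant end of the path; C2-N3 is 1.45 Å long (bond order 0.93), C2-C9 is 2.05 Å long (0.08), N3-O6 is 2.75 Å long (0.00), C4-O5 is 2.57 Å long (0.01). The point at 100% of that stretch is not the path's end: its energy stands 28.8 kcal/mol above the minimum at the product end of the path. The whole step has a reaction energy in electronic energy between the minima at the two ends of the path at B3LYP-D3(BJ)/def2-SVP in the gas phase that comes to -45.3 kcal/mol.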